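`C=[C:2]([NH2:5])[CH2:3]O[C:4](CC)=[O:9]`

C2 of the reactant bears a terminal methylene group and the amino group of N5, whose two hydrogens include H5; next to it, C3 is a methylene carbon linked to the ester oxygen, and C4 is the carbonyl carbon of that ester, bearing O9 and an ethyl group: `C=[C:2]([NH2:5])[CH2:3]O[C:4](CC)=[O:9]>>CC[C:4]1([OH:9])O[CH2:3]1.C=[C:2]=[NH:5]`. The steps of one class all share one pattern of changing bonds between the same elements; in this step a carbon-carbon bond forms, a hydrogen-oxygen bond forms, a carbon-carbon bond breaks, a hydrogen-nitrogen bond breaks, a carbon-nitrogen single bond becomes a double bond and a carbon-oxygen double bond becomes a single bond; the members are steps that start from one molecule, taken from a public data set and computed anew. For the class it counts which bonds change and which of them share an atom, nothing else in the molecule; no member has more than 10 non-hydrogen atoms. The reactant `C=[C:2]([NH2:5])[CH2:3]O[C:4](=[O:9])CC` is a propanoate ester whose alcohol part carries an enamine unit, and it splits into two molecules. C3 leaves C2 and bonds to the carbonyl carbon: C3-C2 breaks and C3-C4 forms. H5 passes from N5 to O9: N5-H5 breaks and O9-H5 forms. C4-O9 drops to a single bond, and C2-N5 rises to a double bond. At the saddle point the reacting atoms C2, C3, C4, O9, H5 and N5 form a ring of six atoms. New in `CC[C:4]1([OH:9])[CH2:3]O1` is a three-membered ring of C3, C4 and the former ester oxygen, with C4 now bearing the ethyl group and the hydroxyl group of O9 and the former H5. The second product, `C=[C:2]=[NH:5]`, is a ketenimine: C2 stands between its methylene group and N5, which bears one hydrogen. Electronic energies in the gas phase, barriers from the minimum at the reactant end of the path; both levels on geometries from B3LYP-D3(BJ)/def2-SVP. -2.0 kcal/mol: by so much this step's barrier moves from B3LYP/def2-SVP, 98.7 kcal/mol, to B3LYP-D3(BJ)/def2-SVP, 96.7 kcal/mol. Its class, 60 steps computed alike, has a median of -0.8 kcal/mol for that change, with eight of ten from -2.0 kcal/mol to +0.3 kcal/mol: this step lies at the lower edge of that span. The class moves by -0.8 kcal/mol in the median, by less than its allowance; on a single step the median may help or not; what carries over to a next step computed alike is the barrier at B3LYP/def2-SVP plus the class's median, with an allowance of 1.2 kcal/mol, as an estimate of the barrier at B3LYP-D3(BJ)/def2-SVP: it held in eight of ten or more of these steps. Left as it stands, this step's 98.7 kcal/mol at B3LYP/def2-SVP lies 2.0 kcal/mol from its barrier at B3LYP-D3(BJ)/def2-SVP; the sum with the median, 97.9 kcal/mol, is 1.2 kcal/mol off, within the allowance. The 60 steps counted include this step.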